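At the reactant end of the path no bond has started to change, and the molecule present is the one on the left of `CC[C:5](=[O:7])[CH2:6][B:9](OC)OC>>CC[C:5]([O:7][B:9](OC)OC)=[CH2:6]`. That structure is a ketone. Its carbonyl carbon C5 carries a double bond to O7, an ethyl group and the methylene carbon C6. C6 bears two hydrogens and is joined to B9, and B9 carries two methoxy groups. O7 has C5 as its one neighbour, and B9 has three neighbours: C6 and the two methoxy oxygens. On the right of the arrow stands an isomer with the same ethyl group on C5 and the same two methoxy groups on B9, but with its atoms joined differently.

As drawn, from left to right, this step is a 1,3-shift of boron from carbon to oxygen in an alpha-boryl ketone.

The account of the step can be read from the two structures. Four atoms take part: B9, C6, C5 and O7. The B9-O7 bond forms, and the B9-C6 bond breaks. Those are the one bond made and the one bond lost. The two remaining changes lie in the chain between them: C6-C5 rises to a double bond, and C5-O7 drops to a single bond. No hydrogen moves, and neither side of the arrow carries a formal charge.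

The surroundings of each reacting atom can be compared across the arrow. In the product, C6 is a methylene end with two hydrogens and C5 as its neighbours. C5 keeps the ethyl group and is now the inner carbon of the alkene, with O7 on it by a single bond. O7 has become the link between C5 and B9. B9 now has three oxygens around it, O7 and the two methoxy oxygens, where the reactant gave it two oxygens and a carbon. The ethyl group stands next to the reacting atoms on both sides, and the methoxy groups stay on B9 throughout.

A path runs through the saddle point between these two structures, and it was followed down to both ends. Along it, attention goes to the bond that forms, B9-O7, and the bond that breaks, B9-C6.

How far a bond has come means the share that it has made of its change in Wiberg bond order between the path's two ends; energies are electronic, at B3LYP-D3(BJ)/def2-SVP, in the gas phase, counted from the minimum at the reactant end of the path. 28.4 kcal/mol up to the saddle point, -11.3 kcal/mol from end to end of the path. The saddle point in numbers: B9-O7 1.59 Å (bond order 0.64) and B9-C6 1.88 Å (bond order 0.51). On the mean the two forming and breaking bonds have come 52% of their way at the saddle point; the 59 steps of its class computed alike show a median of 52%, eight of ten between 49% and 54%: this step lies inside that span. Up to a reaction energy of -13.4 kcal/mol, their median, these steps make up the more downhill half, with saddle points at a median of 51%; the other half at 52%: within a point of each other: in this class the two halves do not part; this step is of the less downhill half. Beside two other classes computed alike, from the most downhill on, each with its median reaction energy and the median of how far the bonds have come at its saddle points: a hydroboration of an alkyne by a free monomeric borane, boron and hydrogen adding to one side over four centres, 52 steps: -48.6 kcal/mol, 28%; this step's class, 59 steps: -13.4 kcal/mol, 52%; a four-centre elimination of a hydrogen halide, 60 steps: +14.1 kcal/mol, 50%. Of every 100 steps of this step's class 51 have the bond in B9-O7's place further along at the saddle point, 0 the one in B9-C6's place, and in 49 the two are level or no call can be made; for this step no call can be made. A next step of this step's class has 3 points to allow for around the class's median: eight of ten or more of its steps keep within that.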